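The trifluoroacetyl member: `C/[N:5]=[C:1](\C)[O:7][c:6]1ccc(C(=O)C(F)(F)F)cc1>>C[N:5]([C:1](C)=[O:7])[c:6]1ccc(C(=O)C(F)(F)F)cc1`

The hydrogen member: `C/[N:5]=[C:1](\C)[O:7][c:6]1ccccc1>>C[N:5]([C:1](C)=[O:7])[c:6]1ccccc1`

The pair shown is made of two reactions of a single class: each time, from left to right as drawn, a Chapman rearrangement.

The single change between the two structures: one ring carbon carries a trifluoroacetyl group in the trifluoroacetyl member and a plain hydrogen in the hydrogen member. That swap aside, the two drawings are identical, so the rest of these notes covers both at once.

Left-hand side: one molecule, an aryl imidate. C1 has a double bond to N5 and a single bond to O7, N5 carries a methyl group, and O7 links C1 to the ring at C6.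

Right-hand side: again one molecule, now an amide. N5 carries three groups: its methyl group, the acetyl carbon C1 and the ring, attached through C6.

Bond bookkeeping: C6-N5 is the new bond, absent on the left. C6-O7 breaks and is gone on the right. O7-C1 rises to a double bond. C1-N5 drops to a single bond.

Where the changed group sits: on neither an atom whose bonds change nor a neighbour of one, but further off. Its ring carbon lies straight across the ring from C6, with two ring carbons between them along either way round. On the left-hand side, that puts it opposite the carbon bearing O7; on the right-hand side, opposite the carbon bearing N5.

Both reaction energies are defined alike: the difference between the reactant and the product, each at its lowest located minimum, with the left-hand side subtracted; the four numbers rest on the structures optimised at B3LYP-D3(BJ)/def2-SVP, on which the harmonic frequencies are computed at the same level; reaction energies are ranked with their signs, the more negative being the lower, and not ranked at 1.0 kcal/mol or less apart; only the kind of energy changes; level and medium stay B3LYP-D3(BJ)/def2-SVP and the gas phase; free energy is meant at 298.15 K, with each molecule as an ideal gas at 1 atm.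

In electronic energy the reaction energy of the trifluoroacetyl member is -19.7 kcal/mol and that of the hydrogen member -21.3 kcal/mol; the hydrogen member's reaction energy is the lower of the two, by 1.6 kcal/mol.

For the reaction energy in free energy the calculation returns -17.3 kcal/mol for the trifluoroacetyl member and -20.6 kcal/mol for the hydrogen member: a difference of 3.3 kcal/mol, and the hydrogen member lies lower.

The difference, the hydrogen member's reaction energy less the trifluoroacetyl member's, is what a formal exchange would cost or give: the hydrogen member's reaction forwards together with the trifluoroacetyl member's backwards.

As the kind of energy changes, the trifluoroacetyl member's reaction energy shifts by +2.4 kcal/mol, the hydrogen member's by +0.7 kcal/mol; the difference between the two changes by 1.7 kcal/mol, from -1.6 kcal/mol to -3.3 kcal/mol.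

For this class the count runs over 178 pairs, which draw on 132 reactions: the median shift of a reaction energy is 1.0 kcal/mol in size, the median change of a difference 0.5 kcal/mol; eight in ten differences change by 0.9 kcal/mol or less; of 67 pairs with a lower member in electronic energy, that member is still the lower in free energy in 55, the other one in none, and the call is too close in 12; this pair is one of the pairs counted for the class.

On a further pair from this class, the difference in free energy can be put equal to the one in electronic energy, a rule that is off by 0.9 kcal/mol or less eight times out of ten; of the 67 ranked pairs the ranking survives in 55; one reaction energy alone shifts by 1.0 kcal/mol in the median, at least double the 0.5 kcal/mol of a difference; the counts compare one setting with the other and give no verdict on the harmonic treatment.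

For this pair the rule is off by 1.7 kcal/mol, a miss outside the 0.9 kcal/mol that covers eight pairs in ten; in electronic energy as in free energy, the lower reaction energy belongs to the hydrogen member.

How often such an estimate holds was counted on some computed cases of the class; for further cases it may hold less often.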